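`CS/[CH:3]=[CH:9]/[CH:7]=[CH2:8].C/[CH:1]=[CH:4]/C#N`

Six atoms make up the ring in which the bonds change: C8, C7, C9 and C3 of the diene, C1 and C4 of the second reactant. Two new bonds close this ring, C8-C1 and C3-C4. Within it, C7-C9 rises to a double bond, while C8-C7, C9-C3 and C1-C4 each drop to a single bond. No bond breaks outright. For the methylthio member the whole change is drawn as `CS/[CH:3]=[CH:9]/[CH:7]=[CH2:8].C/[CH:1]=[CH:4]/C#N>>CS[C@@H:3]1[CH:9]=[CH:7][CH2:8][C@@H:1](C)[C@@H:4]1C#N`. The second reactant, `C/[CH:1]=[CH:4]/C#N`, stays the same throughout: a methyl group stands on C1 and a cyano group on C4. The diene is what varies, and the group that varies sits directly on C3, one of the reacting atoms. The other terminus, C8, is a methylene end in all five members.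

Read from the drawings, the members differ in the atom bound to C3. In `C=C/C=C/SC`, the methylthio member, that atom is sulfur, which carries a methyl group. In `C=C/C=C/C#N`, the cyano member, it is a carbon, triple-bonded to nitrogen. In `C=C/C=C/Cl`, the chloro member, it is chlorine. The dienes `C=C/C=C/OC` and `C=C/C=C/OC(C)=O`, the methoxy and acetoxy members, form a group of their own, with oxygen at that place; beyond this oxygen stands a methyl group in one and a carbonyl carbon in the other. In every product the varied group ends up on a ring carbon next to the carbon with the cyano group, and in the cyano member these two neighbouring ring carbons both carry a cyano group. Three questions stay open. How high is the climb for each group? How far have the new bonds come at the saddle point? And which other quantity changes from member to member along with the barrier?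

The height comes first. Unless something else is named, an energy here is an electronic energy at ωB97M-V/def2-TZVP on geometries from B3LYP-D3(BJ)/def2-SVP in the gas phase, and a barrier is counted from the separated molecules. The members are compared by their endo transition states, and the exo ones are left out. The barrier in electronic energy above the separated molecules at ωB97M-V/def2-TZVP//B3LYP-D3(BJ)/def2-SVP in the gas phase for the methylthio member, 18.3 kcal/mol, is lower than that for the cyano member, 22.9 kcal/mol. Next to these stands the second pair: the barrier in electronic energy above the separated molecules at ωB97M-V/def2-TZVP//B3LYP-D3(BJ)/def2-SVP in the gas phase for the chloro member, 21.6 kcal/mol, is higher than that for the methoxy member, 19.9 kcal/mol. The acetoxy group, with its oxygen on C3, comes in with an 18.9 kcal/mol barrier in electronic energy above the separated molecules at ωB97M-V/def2-TZVP//B3LYP-D3(BJ)/def2-SVP in the gas phase for the acetoxy member. The five values span a range of 4.6 kcal/mol between the lowest and the highest value of the barrier in electronic energy above the separated molecules at ωB97M-V/def2-TZVP//B3LYP-D3(BJ)/def2-SVP in the gas phase in the series.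

How far along the path does the saddle point lie? By bond order is meant the Wiberg bond order in the IAO basis, by charge the IAO charge, at B3LYP-D3(BJ)/def2-SVP. The transition state is early in all five members. On average the two forming bonds stand at 37% of their change in bond order at the transition state of the methylthio member, and on average the two forming bonds stand at 35% of their change in bond order at the transition state of the acetoxy member.

Which of the two new bonds has come further, and how do their lengths compare across the members? The bond at the methylene end comes first in view. In rising order of the length of C8-C1 at the transition state: the methylthio member, 2.03 Å, and the methoxy member, 2.04 Å, about the same; the cyano member, 2.10 Å, and the acetoxy member, 2.11 Å, and the chloro member, 2.13 Å, about the same. Across the ring, the optimised structures have a C3-C4 distance of 2.49 Å at the transition state of the methylthio member, a C3-C4 distance of 2.47 Å at the transition state of the methoxy member and a C3-C4 distance of 2.42 Å at the transition state of the acetoxy member. The remaining two have a C3-C4 distance of 2.39 Å at the transition state of the cyano member and a C3-C4 distance of 2.37 Å at the transition state of the chloro member. For two of the members the comparison of the bonds can be stated: at the transition state of the methylthio member, C3-C4 is less advanced than C8-C1, and at the transition state of the methoxy member, C3-C4 is less advanced than C8-C1. Does the C3-C4 distance at the transition state go along with the barrier? Among the five members, in every pair that differs in both, the lower barrier in electronic energy above the separated molecules at ωB97M-V/def2-TZVP//B3LYP-D3(BJ)/def2-SVP in the gas phase goes with the longer C3-C4 distance at the transition state; in three further pairs the barrier differs though that distance does not.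

How evenly do the two new bonds change? The calculation assigns a synchronicity of 0.67 at the transition state of the methylthio member and a synchronicity of 0.67 at the transition state of the methoxy member. Beside these stand a synchronicity of 0.75 at the transition state of the acetoxy member, a synchronicity of 0.78 at the transition state of the cyano member and a synchronicity of 0.81 at the transition state of the chloro member.

The charges come next, starting at the atom that bears the cyano group of the second reactant. The structures have C4 with a charge of -0.23 e at the transition state of the methylthio member, C4 with a charge of -0.18 e at the transition state of the cyano member and C4 with a charge of -0.20 e at the transition state of the chloro member, and then C4 with a charge of -0.25 e at the transition state of the methoxy member and C4 with a charge of -0.22 e at the transition state of the acetoxy member. The atom that holds the varied group is the other place to look. In rising order of the charge on C3 at the transition state: the methylthio member, -0.22 e; the cyano member, -0.16 e; the chloro member, -0.12 e; the acetoxy member, 0.08 e; the methoxy member, 0.12 e. Does the charge on C3 go along with the barrier? Among the five members, in five of the eight pairs that differ in both, the lower barrier in electronic energy above the separated molecules at ωB97M-V/def2-TZVP//B3LYP-D3(BJ)/def2-SVP in the gas phase goes with the more positive charge on C3 at the transition state, in the other three with the more negative: the two do not go one way together.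

Next comes the reaction energy of each member. Forming the ring carries a reaction energy of -44.3 kcal/mol in electronic energy between the separate, relaxed molecules of the two sides at ωB97M-V/def2-TZVP//B3LYP-D3(BJ)/def2-SVP in the gas phase for the methylthio member. Beside it stands a reaction energy of -40.1 kcal/mol in electronic energy between the separate, relaxed molecules of the two sides at ωB97M-V/def2-TZVP//B3LYP-D3(BJ)/def2-SVP in the gas phase for the cyano member. The calculation then gives a reaction energy of -43.2 kcal/mol in electronic energy between the separate, relaxed molecules of the two sides at ωB97M-V/def2-TZVP//B3LYP-D3(BJ)/def2-SVP in the gas phase for the chloro member. The two groups with oxygen on C3 come last, with a reaction energy of -40.0 kcal/mol in electronic energy between the separate, relaxed molecules of the two sides at ωB97M-V/def2-TZVP//B3LYP-D3(BJ)/def2-SVP in the gas phase for the methoxy member. The other of the pair has a reaction energy of -45.3 kcal/mol in electronic energy between the separate, relaxed molecules of the two sides at ωB97M-V/def2-TZVP//B3LYP-D3(BJ)/def2-SVP in the gas phase for the acetoxy member. Does the reaction energy go along with the barrier? Among the five members, in six of the seven pairs that differ in both, the lower barrier in electronic energy above the separated molecules at ωB97M-V/def2-TZVP//B3LYP-D3(BJ)/def2-SVP in the gas phase goes with the lower reaction energy between the separate, relaxed molecules of the two sides, in the other one with the higher; in one further pair the barrier differs though the reaction energy does not.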